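Take `CC(C)/[CH:6]=[S+:1]/[O-:9].CCC[C:5]#[C:8]C>>CCC[C:5]1=[C:8](C)[C@H:6](C(C)C)[S:1][O:9]1`: two bonds have to be made, C6-C8 and O9-C5, and none has to be broken outright.

As drawn, from left to right, this step is a 1,3-dipolar cycloaddition of a sulfine (a thiocarbonyl oxide) to an alkyne.

What has to give way instead? C6-S1 drops to a single bond, and C8-C5 drops to a double bond.

Now the partners in turn. What is the sulfine `CC(C)/[CH:6]=[S+:1]/[O-:9]`? Its carbon, C6, bears one hydrogen and an isopropyl group and is doubly bonded to S1. S1 carries a positive formal charge and is singly bonded to O9, which carries a negative formal charge. That gives a row of three atoms, C6, S1 and O9, and the two ends of the row, C6 and O9, are the atoms that take on new partners.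

And the alkyne `CCC[C:5]#[C:8]C`? C5 bears a propyl group, C8 bears a methyl group, and neither carbon carries a hydrogen. Which end goes where? As drawn, C6 joins C8, the carbon with the methyl group, and O9 joins C5, the carbon with the propyl group. At the saddle point the reacting atoms form a ring of five atoms: C6, C8, C5, O9 and S1.

What is new in the product `CCC[C:5]1=[C:8](C)[C@H:6](C(C)C)[S:1][O:9]1`? It has a five-membered ring of C5, C8, C6, S1 and O9, and the formal charges are gone. C5 now bears O9 beside its propyl group, and C6, with its hydrogen and isopropyl group, is a stereocentre drawn in one configuration.

On geometries from B3LYP-D3(BJ)/def2-SVP throughout: electronic energies in the gas phase, with barriers from the complex of the two partners.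

The barrier of this step: 20.7 kcal/mol at B3LYP-D3(BJ)/def2-SVP; 25.0 kcal/mol at B3LYP-D3(BJ)/def2-TZVP; the move, +4.3 kcal/mol.

Of its class 42 steps are computed alike: for them that move has a median of +4.8 kcal/mol, and eight of ten lie between +3.8 kcal/mol and +5.6 kcal/mol: this step lies inside that span.

What to allow for on a next step of this class computed alike: 1.0 kcal/mol around the barrier at B3LYP-D3(BJ)/def2-SVP with the class's median added, as in eight of ten or more of these steps.

For this step too the sum came within the allowance: 25.5 kcal/mol, 0.5 kcal/mol from its barrier at B3LYP-D3(BJ)/def2-TZVP; with nothing added the two barriers lie 4.3 kcal/mol apart; this step is itself among the 42 steps counted.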